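`Cl/[CH:8]=[CH:4]/[CH:3]=[CH2:7].O=C[CH:2]=[CH2:9]`

Six carbon atoms carry every change in this step: C7, C3, C4 and C8 of the diene `Cl/[CH:8]=[CH:4]/[CH:3]=[CH2:7]`, and C2 and C9 of its partner `O=C[CH:2]=[CH2:9]`. At the saddle point these reacting atoms form a ring of six, endo, with the diene s-cis. What can be read from the drawn structures alone? C7-C9 forms and C8-C2 forms. C3-C4 rises to a double bond. C7-C3 drops to a single bond, C4-C8 drops to a single bond, and C9-C2 drops to a single bond. The chlorine stays on C8 and the aldehyde group stays on C2, and these two carbons are neighbours in the product `O=C[C@H]1CCC=C[C@H]1Cl`.

That much is bookkeeping. How high is the saddle point, and how does the answer depend on the level that is asked? Before any energy means anything, its convention has to be fixed: the level is B3LYP-D3(BJ)/def2-SVP in the gas phase and the energies are given in electronic energy, unless something else is named; a barrier is counted from the separated molecules. The saddle point and the minima on both sides were optimised there, and every other level is a single point on those structures.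

What does the geometry's own level say of the climb? The calculation finds a barrier of 8.7 kcal/mol in electronic energy above the separated molecules at B3LYP-D3(BJ)/def2-SVP in the gas phase. And what of the two sides of the step? Here the result is a reaction energy in electronic energy between the separate, relaxed molecules of the two sides at B3LYP-D3(BJ)/def2-SVP in the gas phase that comes to -44.2 kcal/mol.

A sceptic now asks what one such number is worth. The way to find out is to put the same question to the other levels, one name after another.

Take PBE0-D3(BJ)/def2-TZVP next. It yields a barrier of 10.3 kcal/mol in electronic energy above the separated molecules at PBE0-D3(BJ)/def2-TZVP//B3LYP-D3(BJ)/def2-SVP in the gas phase. Against the starting level, going from B3LYP-D3(BJ)/def2-SVP to PBE0-D3(BJ)/def2-TZVP//B3LYP-D3(BJ)/def2-SVP, in electronic energy in the gas phase, raises the barrier, counted from the separated molecules, by 1.6 kcal/mol. For the two sides, the same single points give a reaction energy in electronic energy between the separate, relaxed molecules of the two sides at PBE0-D3(BJ)/def2-TZVP//B3LYP-D3(BJ)/def2-SVP in the gas phase that comes to -47.0 kcal/mol.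

Then comes M06-2X/def2-TZVP. The computed value is a barrier of 15.0 kcal/mol in electronic energy above the separated molecules at M06-2X/def2-TZVP//B3LYP-D3(BJ)/def2-SVP in the gas phase. As for the shift, going from B3LYP-D3(BJ)/def2-SVP to M06-2X/def2-TZVP//B3LYP-D3(BJ)/def2-SVP, in electronic energy in the gas phase, raises the barrier, counted from the separated molecules, by 6.3 kcal/mol.

There remain two levels that share a functional and differ in basis set. What does each of them say? With the basis set of the geometry, one obtains a barrier of 13.0 kcal/mol in electronic energy above the separated molecules at ωB97X-D/def2-SVP//B3LYP-D3(BJ)/def2-SVP in the gas phase, and going from B3LYP-D3(BJ)/def2-SVP to ωB97X-D/def2-SVP//B3LYP-D3(BJ)/def2-SVP, in electronic energy in the gas phase, raises the barrier, counted from the separated molecules, by 4.3 kcal/mol. With the other basis set the saddle point stands at a barrier of 15.4 kcal/mol in electronic energy above the separated molecules at ωB97X-D/6-311+G(d,p)//B3LYP-D3(BJ)/def2-SVP in the gas phase. Set beside the level of the geometry, going from B3LYP-D3(BJ)/def2-SVP to ωB97X-D/6-311+G(d,p)//B3LYP-D3(BJ)/def2-SVP, in electronic energy in the gas phase, raises the barrier, counted from the separated molecules, by 6.7 kcal/mol.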